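Good morning, everyone. Start with me at the reactant end of the path, with the anion `[O:3]=[C:5]([N-:6][Br:7])[c:9]1cccnc1`. Its six-membered ring holds one nitrogen atom, and a single side chain hangs on the ring. Follow that chain outward. The ring carbon C9 carries the carbonyl carbon C5. C5 carries the oxygen O3 and the nitrogen N6. N6 bears the formal negative charge, and it also carries the bromine Br7. Now put the two sides next to each other, with labels on the reacting atoms: `c1cnc[c:9]([C:5](=[O:3])[N-:6][Br:7])c1>>c1cnc[c:9]([N:6]=[C:5]=[O:3])c1.[Br-:7]`. As drawn, from left to right, this step is a Hofmann rearrangement of an N-haloamide anion to an isocyanate and a halide ion.

Read the right-hand side slowly. There N6 sits directly on C9, C5 is bonded to N6 and to O3 alone, and Br7 stands by itself as a bromide ion. Compare that with the left-hand side and you can list the changes in the drawing. C9-N6 forms. C9-C5 breaks. N6-Br7 breaks. C5-N6 rises to a double bond. So one new bond forms and two bonds break, and the ring carbon C9 swaps its partner from C5 to N6.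

For the numbers you need two conventions. What follows is electronic energy at B3LYP-D3(BJ)/ma-def2-SVP (with p functions on hydrogen) in a conductor-like polarizable continuum model of water wherever nothing else is named, with each barrier counted from the minimum at the reactant end of the path; the geometries were optimised in that medium too. In the same way, by bond order is meant the Wiberg bond order in the IAO basis.

Take the three bonds C9-N6, C9-C5 and N6-Br7. How long is each, and what bond order does it carry? 3% into the stretch of the path in which the bonds change, the electronic energy at B3LYP-D3(BJ)/ma-def2-SVP (with p functions on hydrogen) in a conductor-like polarizable continuum model of water stands at 4.7 kcal/mol above the minimum at the reactant end of the path; C9-N6 is 2.31 Å long (bond order 0.04), C9-C5 is 1.55 Å long (0.89), N6-Br7 is 2.06 Å long (0.87).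

Now turn to the saddle point between the two ends of the path. Where does the transition state lie? The transition state comes at 43% of the stretch of the path in which the bonds change. Judged by how far the bond changes have come at the transition state, 44% on average (under 40% early, over 60% late), the transition state is central; the per cent of the stretch says where it lies on the way, which is another measure. And how high is it? The calculation finds a barrier of 17.1 kcal/mol in electronic energy above the minimum at the reactant end of the path at B3LYP-D3(BJ)/ma-def2-SVP (with p functions on hydrogen) in a conductor-like polarizable continuum model of water. Next to that number stands a barrier of 21.0 kcal/mol in electronic energy above the minimum at the reactant end of the path at ωB97M-V/def2-TZVP//B3LYP-D3(BJ)/ma-def2-SVP (with p functions on hydrogen) in a conductor-like polarizable continuum model of water.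

Now the sequence, which the drawing leaves open. Do the bonds change together or one after the other? Along the path N6-Br7 changes before C9-N6, and along the path N6-Br7 changes before C9-C5. Along the path the bonds change in one stage.

Step beyond the transition state now, to the other side of the saddle point. Keep your eye on the same three bonds, C9-N6, C9-C5 and N6-Br7, and in particular on Br7, the atom drawn as the bromide ion on the right. 51% into the stretch of the path in which the bonds change, the electronic energy at B3LYP-D3(BJ)/ma-def2-SVP (with p functions on hydrogen) in a conductor-like polarizable continuum model of water stands at 14.6 kcal/mol above the minimum at the reactant end of the path; C9-N6 is 1.79 Å long (bond order 0.53), C9-C5 is 1.68 Å long (0.51), N6-Br7 is 2.67 Å long (0.14). The point at 51% of that stretch is not the path's end: its energy stands 57.4 kcal/mol above the minimum at the product end of the path. The step comes with a -42.8 kcal/mol reaction energy in electronic energy between the minima at the two ends of the path at B3LYP-D3(BJ)/ma-def2-SVP (with p functions on hydrogen) in a conductor-like polarizable continuum model of water.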